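`C[C:1](C)([S@@+:8](c1cccc(F)c1)[CH2-:5])[CH3:2]`

As drawn, the sulfur S8 carries a positive charge and holds three carbons: the ylide carbon C5, which has a negative charge and two hydrogens; a carbon of a benzene ring that has fluorine meta to sulfur; and C1, which bears two methyl groups and a third methyl carbon, C2, with H2 among its hydrogens. The step as drawn is `C[C:1](C)([S@@+:8](c1cccc(F)c1)[CH2-:5])[CH3:2]>>Fc1cccc([S:8][CH3:5])c1.C[C:1](C)=[CH2:2]`. As drawn, from left to right, this step is an alpha',beta elimination of a free sulfonium ylide over five centres, the ylide carbon taking the beta hydrogen, giving an alkene and a sulfide.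

The left side is the single molecule `[CH2-:5][S@+:8](c1cccc(F)c1)[C:1](C)(C)[CH3:2]`. The right side has two molecules. One is `[CH3:5][S:8]c1cccc(F)c1`, in which S8 is bonded to the fluorinated ring and to a methyl group made from C5. The other is `[CH2:2]=[C:1](C)C`, which has two methyl groups on C1 and a methylene end at C2. H2 passes from C2 to C5: the H2-C2 bond breaks and the H2-C5 bond forms. C1-S8 breaks, and C2-C1 rises to a double bond. On the product side, S8 and C5 are both neutral as drawn, C5 has three hydrogens and C2 has two.

The comparison is of electronic energies in the gas phase; each reaction energy is taken between the separate, relaxed molecules of the two sides; one set of geometries, optimised at B3LYP-D3(BJ)/def2-SVP, serves both levels. From B3LYP-D3(BJ)/def2-SVP to ωB97M-V/def2-TZVP this step's reaction energy goes from -33.5 kcal/mol to -30.7 kcal/mol: a shift of +2.8 kcal/mol. In this class, with 62 steps counted, the shift has its median at +2.9 kcal/mol; +0.6 kcal/mol to +4.4 kcal/mol holds eight of ten; this step is among those counted and lies inside that span. On a further step of the class, add 2.9 kcal/mol to its reaction energy at B3LYP-D3(BJ)/def2-SVP to estimate the one at ωB97M-V/def2-TZVP, with a margin of 2.3 kcal/mol, that span's farthest reach from its median; the margin tells how well the one level can stand in for the other in this class, not how accurate either is; the margin, 2.3 kcal/mol, is more than half of the median's 2.9 kcal/mol: the rule tells which way the reaction energy shifts rather than by how much. On this step: -33.5 kcal/mol plus 2.9 kcal/mol gives -30.6 kcal/mol; the calculation at ωB97M-V/def2-TZVP has -30.7 kcal/mol; the difference, 0.1 kcal/mol, is inside the margin; if the 2.9 kcal/mol is left out, the gap comes to 2.8 kcal/mol.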